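`[cH:1]1[cH:3][n:11][n:4][cH:2][n:8]1.c1ccc(C[CH:6]=[CH2:10])cc1`

I keep seeing several numbers quoted for the barrier of one and the same step: what does "the barrier" actually mean?

The bonds to make are C3-C10 and C2-C6, in the step drawn as `[cH:1]1[cH:3][n:11][n:4][cH:2][n:8]1.c1ccc(C[CH:6]=[CH2:10])cc1>>c1ccc(C[C@@H:6]2[C@H:2]3[N:4]=[N:11][C@H:3]([CH:1]=[N:8]3)[CH2:10]2)cc1`.

C2 and C3 are ring carbons of `[cH:1]1[cH:3][n:11][n:4][cH:2][n:8]1`, each bonded to a ring nitrogen, and C6 and C10 are the two alkene carbons of `[CH2:10]=[CH:6]Cc1ccccc1`. No bond breaks outright as drawn. C10-C6 drops to a single bond, N11-N4 rises to a double bond, and C1-N8 rises to a double bond.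

As drawn, from left to right, this step is a Diels-Alder reaction of an azine with an alkene or allene.

One saddle point joins the two sides. How high does it stand? Which kind of energy measures that height, and from which zero?

A height needs a convention before it means anything. Unless something else is named, an energy here is an electronic energy at ωB97M-V/def2-TZVP on geometries from B3LYP-D3(BJ)/def2-SVP in the gas phase and a barrier is counted from the separated molecules. On that convention the step has a barrier of 18.6 kcal/mol in electronic energy above the separated molecules at ωB97M-V/def2-TZVP//B3LYP-D3(BJ)/def2-SVP in the gas phase.

Now walk through the kinds of energy, keeping the saddle point and the separated molecules as they are. Zero-point energy comes next, and with it the step shows a barrier of 20.4 kcal/mol in electronic energy with zero-point energy above the separated molecules at ωB97M-V/def2-TZVP//B3LYP-D3(BJ)/def2-SVP in the gas phase. For enthalpy the calculation gives a barrier of 19.5 kcal/mol in enthalpy above the separated molecules at ωB97M-V/def2-TZVP//B3LYP-D3(BJ)/def2-SVP in the gas phase. Free energy with harmonic vibrations brings a barrier of 34.2 kcal/mol in free energy (harmonic, 1 atm) above the separated molecules at ωB97M-V/def2-TZVP//B3LYP-D3(BJ)/def2-SVP in the gas phase. Going from electronic energy to free energy (harmonic, 1 atm) at B3LYP-D3(BJ)/def2-SVP in the gas phase raises the barrier, counted from the separated molecules, by 15.6 kcal/mol. The treatment of low modes is a separate choice, and with it the step has a barrier of 34.6 kcal/mol in free energy (low modes after Grimme, 1 atm) above the separated molecules at ωB97M-V/def2-TZVP//B3LYP-D3(BJ)/def2-SVP in the gas phase.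

One choice remains. The standard state of a free energy for dissolved molecules is the agreed reference concentration at which each species is counted, in place of a reference pressure. With harmonic vibrations, that choice gives a barrier of 32.3 kcal/mol in free energy (harmonic, 1 M) above the separated molecules at ωB97M-V/def2-TZVP//B3LYP-D3(BJ)/def2-SVP in the gas phase. With the low-mode treatment, it gives a barrier of 32.7 kcal/mol in free energy (low modes after Grimme, 1 M) above the separated molecules at ωB97M-V/def2-TZVP//B3LYP-D3(BJ)/def2-SVP in the gas phase.

Now the zero. So far each barrier has been counted from the separated molecules. The two partners also form a complex, the minimum at the reactant end of the path, and that minimum is a starting point of its own. Counted from it, the step has a barrier of 24.2 kcal/mol in electronic energy above the complex of the two partners at ωB97M-V/def2-TZVP//B3LYP-D3(BJ)/def2-SVP in the gas phase. Counted from the complex of the two partners the barrier in electronic energy at B3LYP-D3(BJ)/def2-SVP in the gas phase is 7.4 kcal/mol higher than counted from the separated molecules. One caution: in a basis of this size each partner borrows the other's basis functions once the two are close, which lowers the complex and the transition state by a few kcal/mol against the separated molecules (basis-set superposition). With the low-mode treatment and the molar standard state, the complex as zero gives a barrier of 27.3 kcal/mol in free energy (low modes after Grimme, 1 M) above the complex of the two partners at ωB97M-V/def2-TZVP//B3LYP-D3(BJ)/def2-SVP in the gas phase.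

That leaves the question of where the step leads. The path ends with a reaction energy of -15.3 kcal/mol in electronic energy between the minima at the two ends of the path at ωB97M-V/def2-TZVP//B3LYP-D3(BJ)/def2-SVP in the gas phase. It also shows a reaction energy of -10.6 kcal/mol in electronic energy between the minima at the two ends of the path at B3LYP-D3(BJ)/def2-SVP in the gas phase.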